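`[CH:8]#[CH:3].COC(=O)c1ccc([S:5][OH:2])cc1>>COC(=O)c1ccc([S@:5]([CH:3]=[CH2:8])=[O:2])cc1`

`[CH:8]#[CH:3].COc1ccc([S:5][OH:2])cc1>>COc1ccc([S@:5]([CH:3]=[CH2:8])=[O:2])cc1`

The two reactions shown share their class: either one, taken from left to right as drawn, is a syn addition of a sulfenic acid to an alkyne over five centres, giving the vinyl sulfoxide.

Both reactions have the same alkyne on the left-hand side, with C8 and C3 joined by a triple bond, and a single molecule on the right-hand side. Beside the alkyne, the 4-(methoxycarbonyl)phenyl member has `COC(=O)c1ccc([S:5][OH:2])cc1` and the 4-methoxyphenyl member has `COc1ccc([S:5][OH:2])cc1`: in each sulfenic acid, the chain runs from the aryl ring through S5 and O2 to H2. On the right-hand side stand `[CH2:8]=[CH:3][S@:5](=[O:2])c1ccc(C(=O)OC)cc1` and `[CH2:8]=[CH:3][S@:5](=[O:2])c1ccc(OC)cc1`, the two vinyl sulfoxides, in which S5 is bonded to the aryl ring, O2 and C3. For both reactions, C8-H2 and C3-S5 are new bonds and O2-H2 breaks. C8-C3 is drawn as a double bond on the right-hand side, and the sulfur-oxygen bond, single on the left-hand side, is drawn double. The one group changed from member to member is the group on S5. On both sides of each reaction, this aryl ring sits directly on S5, an atom whose bonds change. The part that differs, the ester group in the 4-(methoxycarbonyl)phenyl member and the methoxy group in the 4-methoxyphenyl member, stands para to S5, further off from the atoms whose bonds change.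

The four numbers rest on the structures optimised at B3LYP-D3(BJ)/def2-SVP, on which the harmonic frequencies are computed at the same level; both reaction energies are defined alike: the difference between the separate, relaxed molecules of the two sides, with the left-hand side subtracted; only the kind of energy changes; level and medium stay B3LYP-D3(BJ)/def2-SVP and the gas phase; lower means further towards the negative; at 1.0 kcal/mol or less apart, two reaction energies are too close to call; a molecule's zero-point-corrected energy takes in, beside the electronic energy, the energy that its harmonic vibrations keep at absolute zero. The reaction energies in electronic energy are -25.2 kcal/mol (the 4-(methoxycarbonyl)phenyl member) and -27.4 kcal/mol (the 4-methoxyphenyl member); the 4-methoxyphenyl member's reaction energy is the lower of the two, by 2.2 kcal/mol. In the zero-point-corrected energy the 4-(methoxycarbonyl)phenyl member shows a reaction energy of -22.2 kcal/mol, the 4-methoxyphenyl member one of -24.3 kcal/mol, so that the 4-methoxyphenyl member lies 2.1 kcal/mol lower. The difference, the 4-methoxyphenyl member's reaction energy less the 4-(methoxycarbonyl)phenyl member's, is itself a reaction energy: that of a formal exchange, the 4-methoxyphenyl member's reaction run forwards and the 4-(methoxycarbonyl)phenyl member's run backwards. As the kind of energy changes, the 4-(methoxycarbonyl)phenyl member's reaction energy shifts by +3.0 kcal/mol, the 4-methoxyphenyl member's by +3.1 kcal/mol; the difference between the two changes by 0.1 kcal/mol, from -2.2 kcal/mol to -2.1 kcal/mol. From 200 reactions of this class 279 pairs were formed and counted: by size, reaction energies shift by 2.9 kcal/mol in the median and differences change by 0.1 kcal/mol; eight in ten differences change by no more than 0.2 kcal/mol; 191 pairs can be ranked in electronic energy, and in the zero-point-corrected energy the ranking is unchanged in 188, reversed in none and lost, as too close, in 3; this pair is one of the pairs counted for the class. In the case of one more pair from this class, the difference in electronic energy serves as the estimate in the zero-point-corrected energy, to within 0.2 kcal/mol eight times out of ten; the ranking is kept in 188 of 191 ranked pairs; single reaction energies are shifted at least twice as much, 2.9 kcal/mol against 0.1 kcal/mol in the median; the accuracy of the harmonic treatment is not what these counts test. Carried over unchanged, this pair's difference would be off by 0.1 kcal/mol, within the 0.2 kcal/mol allowed; the 4-methoxyphenyl member stays the lower member, in electronic energy and in the zero-point-corrected energy.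

How often such an estimate holds was counted on some computed cases of the class; for further cases it may hold less often.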